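What can be read off the drawing before any number is asked for? The open chain `C/[C:3](O)=[N:9]\[C:1](N)=[CH:8]\C` runs from C8 through C1 and N9 to C3. C8 carries a methyl group and one hydrogen. C1 carries an amino group. C3 carries a methyl group and a hydroxyl group. The product `C[C:3]1(O)[N:9]=[C:1](N)[CH:8]1C` holds the same four atoms in a ring of four. C3-C8 forms and closes that ring. C1-C8 drops to a single bond, C1-N9 rises to a double bond, and C3-N9 drops to a single bond. In the transition state the reacting atoms likewise form a ring of four atoms.

What would one expect from this alone? The forecaster reasoned that four pi electrons along the chain take part in an electrocyclic closure. It reasoned that the amino and hydroxyl groups stabilize the open chain through conjugation that would be lost on closure, but it was mistaken about the amino group, which stays conjugated in the product as part of an amidine. It thought that the small ring with its fully substituted carbon would lie high in energy. The closure was therefore expected to be strongly uphill, and the transition state should then be late. The forecaster pictured rotation of the ends and bond formation as one sweep, so it expected a single stage through one transition state. The forecaster argued that the donor groups and the small ring would push the barrier up further.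

Two conventions have to be known before the path can be followed. On bonding, bond orders are Wiberg bond orders in the IAO basis and charges are IAO charges. On energy, energies are given in electronic energy at B3LYP-D3(BJ)/def2-SVP in the gas phase, unless something else is named, and a barrier is counted from the minimum at the reactant end of the path.

Where do the two ends of the chain stand partway up the climb? The calculation gives a point there: at 24% of the stretch of the path in which the bonds change the electronic energy at B3LYP-D3(BJ)/def2-SVP in the gas phase is 25.5 kcal/mol above the minimum at the reactant end of the path, with C3-C8 at 2.41 Å (bond order 0.16).

How high is the top? The calculation gives a barrier of 31.5 kcal/mol in electronic energy above the minimum at the reactant end of the path at B3LYP-D3(BJ)/def2-SVP in the gas phase. Does a second functional with a second basis set change that? On the same geometries the calculation gives a barrier of 31.3 kcal/mol in electronic energy above the minimum at the reactant end of the path at ωB97M-V/def2-TZVP//B3LYP-D3(BJ)/def2-SVP in the gas phase. On the height, the blind forecast of 42.0 kcal/mol for the barrier in electronic energy above the minimum at the reactant end of the path at B3LYP-D3(BJ)/def2-SVP in the gas phase came out 10.5 kcal/mol too high.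

Where along the bond changes does that top sit? In the calculation, the transition state lies at 49% of the stretch of the path in which the bonds change. On this point, the blind forecast that the transition state would be late does not hold: judged by how far the bond changes have come, the transition state is central.

What remains is the product side, where the new ring bond is the thing to look at. Close to the end of the stretch, at 98% of the stretch of the path in which the bonds change the electronic energy at B3LYP-D3(BJ)/def2-SVP in the gas phase is 16.5 kcal/mol above the minimum at the reactant end of the path, with C3-C8 at 1.67 Å (bond order 0.87).

Is there any stop along the way? On the form of the path, the blind forecast that the path would run in one stage holds: the path runs in one stage.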